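As drawn in `C[BH-:4](C)[N+:6](C(F)F)=[C:5](C)C>>C[B:4](C)[N:6](C(F)F)[CH:5](C)C`, boron B4 of the reactant carries two methyl groups and the hydrogen H4, nitrogen N6 carries a difluoromethyl group, and carbon C5 carries two methyl groups, with B4 and C5 each joined to N6. As drawn, from left to right, this step is a hydride shift from boron to carbon in the Lewis adduct of a borane and an imine. The step starts from the Lewis adduct of the borane and the imine, and the B-N bond stays; the saddle point and the path are computed here for that adduct alone, in the gas phase. In the reactant `C[BH-:4](C)[N+:6](=[C:5](C)C)C(F)F`, B4 carries a formal negative charge, while N6 has a double bond to C5 and a formal positive charge. C5 bears no hydrogen in this structure. B4 and C5 are not bonded to each other, and N6 stands between them. The two fluorine atoms and one hydrogen sit on the carbon attached to N6. In the step, the B4-H4 bond breaks and the H4-C5 bond forms, as H4 passes from B4 to C5. The C5-N6 double bond drops to a single bond. The product `C[B:4](C)[N:6]([CH:5](C)C)C(F)F` has no formal charges: B4 has three bonds, N6 has three single bonds, and C5 has four single bonds, one of them to the former H4. The structures are the gas-phase ones throughout, and a solvent model is laid on them in single-point calculations; a barrier is counted from the reactant at its lowest located minimum; the barriers told here are electronic energies, all at B3LYP-D3(BJ)/def2-SVP. This step's barrier is 20.7 kcal/mol in the gas phase and 22.1 kcal/mol in a conductor-like polarizable continuum model of acetonitrile: a change of +1.4 kcal/mol. With 108 steps of this class counted, the shift of the barrier has +2.7 kcal/mol as its median and +1.9 kcal/mol to +3.3 kcal/mol as the span of eight in ten; this step, itself counted, lies below that span. Should a further step of the class come up, the barrier in the conductor-like model of acetonitrile is estimated as the one in the gas phase plus 2.7 kcal/mol, in most cases within 0.8 kcal/mol (so far does the span reach from its median); no error of a continuum model is in that margin, only the spread of the shift. Worked through for this step, 20.7 kcal/mol plus 2.7 kcal/mol equals 23.4 kcal/mol, while the conductor-like model of acetonitrile gives 22.1 kcal/mol, a distance of 1.3 kcal/mol, outside the margin; with nothing added the gap would be 1.4 kcal/mol.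

How often such an estimate holds was counted on some computed cases of the class; for further cases it may hold less often.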